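`O1[C@H]2[C@@H]3[C@H]2[O:2][CH2:7][C@H]13`

H7a-H7b forms, while C7-H7a and C7-H7b break, with C7-O2 changing its order, in `O1[C@H]2[C@@H]3[C@H]2[O:2][CH2:7][C@H]13>>O1[C@H]2[C@@H]3[C@H]2[O+:2]=[C-:7][C@H]13.[H][H]`. Its class: steps of two public data sets, computed anew, in which bonds between the same elements form, break and change their order in the same pattern.

What is the reactant? `[CH2:7]1[O:2][C@H]2[C@H]3O[C@@H]1[C@H]32` is a saturated cage of five carbons and two oxygens. Its rings as drawn include a three-membered carbon ring, a four-membered ring that holds the unlabelled oxygen, and a five-membered ring that holds O2 and C7. Every carbon of the cage but C7 is a methine carbon with one hydrogen.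

What sits at the reacting atoms? C7 is a methylene carbon: it bears H7a and H7b, and it is bonded to O2 and to one methine carbon of the cage. That neighbour also carries the unlabelled oxygen and a bond to a carbon of the three-membered ring. O2 is an ether oxygen, bonded to C7 and to a methine carbon of the three-membered ring.

Where do the two hydrogens go? Both leave the same carbon. C7-H7a and C7-H7b break in the same step, H7a-H7b forms, and the pair departs as one molecule of dihydrogen, `[H][H]`.

How are the reacting atoms arranged at the saddle point? There C7, H7a and H7b form a ring of three atoms, and C7-O2 lies outside that ring.

What is new in the product? In `[C-:7]1=[O+:2][C@H]2[C@H]3O[C@@H]1[C@H]32`, C7-O2 is drawn as a double bond. C7 now bears no hydrogen and a formal negative charge, and O2 bears a formal positive charge.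

The geometries come from B3LYP-D3(BJ)/def2-SVP; the barriers, electronic energies in the gas phase, count from the minimum at the reactant end of the path.

Between M06-2X/def2-TZVP and ωB97M-V/def2-TZVP this step's barrier moves by -2.7 kcal/mol: from 92.6 kcal/mol to 89.9 kcal/mol.

Its class, 75 steps computed alike, has a median of -2.8 kcal/mol for that change, with eight of ten from -3.0 kcal/mol to -2.5 kcal/mol: this step lies inside that span.

A next step of this class computed alike: its barrier at M06-2X/def2-TZVP plus the class's median, give or take 0.3 kcal/mol, is what to expect at ωB97M-V/def2-TZVP: it held in eight of ten or more of these steps.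

For this step too the sum came within the allowance: 89.8 kcal/mol, 0.1 kcal/mol from its barrier at ωB97M-V/def2-TZVP; with nothing added the two barriers lie 2.7 kcal/mol apart; this step is itself among the 75 steps counted.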